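`C[C@H:6]([C:8](CC#N)=[O:4])[Si:7](C)(C)C`

I start with the atoms that react. C6 carries a methyl group, one hydrogen and a trimethylsilyl group, whose silicon is Si7. C8 stands next to C6, is double-bonded to O4 and also holds a cyanomethyl arm. I write the step out: `C[C@H:6]([C:8](CC#N)=[O:4])[Si:7](C)(C)C>>C/[CH:6]=[C:8](/CC#N)[O:4][Si:7](C)(C)C`.

The step drawn here, read from left to right, is a 1,3-shift of a silyl group from carbon to oxygen.

I commit to the bookkeeping. Si7-C6 breaks and Si7-O4 forms. C6-C8 rises to a double bond, and C8-O4 drops to a single bond. The cyano group stands apart from all of this.

What would a forecaster say from the structures alone? The forecaster pictured a cyclic transition structure with silicon bridging C6 and O4. It reasoned that bending the carbonyl group toward silicon would cost energy. It also assumed that silicon would tolerate hypervalent bonding well. For the overall step, the forecaster reasoned that a silicon-carbon bond would be traded for a much stronger silicon-oxygen bond. It argued that the weaker alkene pi bond would give back part of that gain. The step should therefore be clearly exothermic.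

Now I need a convention for the climb: energies are given in electronic energy at ωB97M-V/def2-TZVP//B3LYP-D3(BJ)/def2-SVP in the gas phase, unless something else is named, and a barrier is counted from the reactant at its lowest located minimum. On that footing I write down a barrier in electronic energy above the reactant at its lowest located minimum at ωB97M-V/def2-TZVP//B3LYP-D3(BJ)/def2-SVP in the gas phase that comes to 35.1 kcal/mol.

The blind forecast of 31.0 kcal/mol for the barrier in electronic energy above the reactant at its lowest located minimum at ωB97M-V/def2-TZVP//B3LYP-D3(BJ)/def2-SVP in the gas phase came out 4.1 kcal/mol too low.

Next question: from where do I count? The path has its own minimum at the reactant end, so I take that as a starting point as well. The calculation returns a barrier in electronic energy above the minimum at the reactant end of the path at ωB97M-V/def2-TZVP//B3LYP-D3(BJ)/def2-SVP in the gas phase that comes to 35.1 kcal/mol.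

I keep the same saddle point and change the method. On the geometries optimised at B3LYP-D3(BJ)/def2-SVP, the saddle point's and those of the minima on both sides, the barrier in electronic energy above the reactant at its lowest located minimum in the gas phase comes to 39.2 kcal/mol at B3LYP-D3(BJ)/def2-SVP, 38.3 kcal/mol at B3LYP-D3(BJ)/6-31G(d), 38.6 kcal/mol at ωB97X-D/def2-TZVP and 35.1 kcal/mol at ωB97M-V/def2-TZVP.

I compare two of these against the level of the geometry, one at a time. In electronic energy in the gas phase, the change from B3LYP-D3(BJ)/def2-SVP to B3LYP-D3(BJ)/6-31G(d)//B3LYP-D3(BJ)/def2-SVP moves the barrier, counted from the reactant at its lowest located minimum, by 0.9 kcal/mol, which counts as about the same.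

In electronic energy in the gas phase, the change from B3LYP-D3(BJ)/def2-SVP to ωB97X-D/def2-TZVP//B3LYP-D3(BJ)/def2-SVP moves the barrier, counted from the reactant at its lowest located minimum, by 0.6 kcal/mol, which counts as about the same.

Now I follow the step to its end, where the silyl enol ether stands. The path closes with a -11.9 kcal/mol reaction energy in electronic energy between the minima at the two ends of the path at ωB97M-V/def2-TZVP//B3LYP-D3(BJ)/def2-SVP in the gas phase. The calculation also has a -9.4 kcal/mol reaction energy in electronic energy between the minima at the two ends of the path at B3LYP-D3(BJ)/def2-SVP in the gas phase. I add a -12.9 kcal/mol reaction energy in electronic energy between the separate, relaxed molecules of the two sides at ωB97M-V/def2-TZVP//B3LYP-D3(BJ)/def2-SVP in the gas phase.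

The blind forecast of -15.0 kcal/mol for the reaction energy in electronic energy between the separate, relaxed molecules of the two sides at ωB97M-V/def2-TZVP//B3LYP-D3(BJ)/def2-SVP in the gas phase came out 2.1 kcal/mol too low.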